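Start with me at the reactant end of the path, before any bond has started to change, and take the step as drawn: `COC(=O)[C:9](/[CH:1]=[CH:2]\[CH:8]=[CH2:3])=[O:5]>>COC(=O)[C:9]1=[CH:1][CH:2]=[CH:8][CH2:3][O:5]1`. As drawn, from left to right, this step is a 6 pi electrocyclic ring closure.

What do you have on the left? An open chain, with a ketone whose carbonyl carbon is C9 and whose oxygen is O5. C9 carries two neighbours besides O5: on one side a methyl ester group, on the other C1. From C1 the chain runs on through a double bond to C2, through a single bond to C8, and through a double bond to C3, which is a methylene end. Look at the C2-C1 double bond as drawn: C9 and C8 stand cis across it. So write out the atoms you care about: O5, C9, C1, C2, C8, C3, six atoms in a row, with double and single bonds in turn, three double bonds in all.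

What do you have on the right? The product is a pyran, a six-membered ring with one oxygen in it, and the methyl ester group stands on that ring as a substituent. Walk round the ring from the oxygen: O5 is bonded to C9 and to C3, C9 is double-bonded to C1, C1 is single-bonded to C2, C2 is double-bonded to C8, and C8 is single-bonded to C3, which is now a ring methylene.

Which bonds change? Compare the two drawings. The two ends of the chain meet: C3-O5 forms, and that is the one new bond. No bond breaks outright. The other changes run along the chain. C9-O5 drops to a single bond. C1-C9 rises to a double bond. C2-C1 drops to a single bond. C8-C2 rises to a double bond. C3-C8 drops to a single bond. That makes five bonds that change order, and one that is new.

What sits on the reacting atoms? C9 bears the methyl ester group, the one substituent on any of them: the ester carbonyl carbon is bonded straight to C9, and in the product it stands on the ring carbon next to O5. C1, C2 and C8 each bear one hydrogen, and C3 bears two. The bonds within the ester group are drawn the same on both sides.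

Counted from the minimum at the reactant end of the path, the energies are electronic, at B3LYP-D3(BJ)/def2-SVP in the gas phase; how far a bond has come is measured by the share made of its change in Wiberg bond order from end to end of the path. The barrier comes to 15.5 kcal/mol, the reaction energy to -7.3 kcal/mol. The saddle point in numbers: C3-O5 1.99 Å (bond order 0.38). 37%: so far the forming bond has come at the saddle point; over 174 steps of the class, computed alike, the median is 40%, and the middle eight tenths run from 37% to 41%: this step lies at the lower edge of that span, within a point of its end. Up to a reaction energy of -22.7 kcal/mol, their median, these steps make up the more downhill half, with saddle points at a median of 41%; the other half at 39%: 2 points apart, the more downhill half the further along, but step by step the tie is weak (a correlation of -0.45 between reaction energy and progress; short of -0.50): in this class the two halves do not part clearly; this step is of the less downhill half. Three classes computed alike, in the order of their median reaction energies, each with that median and with the median of how far the bonds have come at its saddle points: a loss of carbon dioxide from a dioxazolone to an isocyanate (the Lossen type), 65 steps: -46.0 kcal/mol, 45%; this step's class, 174 steps: -22.7 kcal/mol, 40%; a loss of dihydrogen from a cyclohexa-1,4-diene to an arene, 45 steps: -3.4 kcal/mol, 47%. Within 3 points of the median of this step's class: there lie eight of ten or more of its steps, and so much a next step of the class has to allow for.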